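I begin with what the forecaster had in hand. It saw the drawn structures, the list of changing bonds, the method and the medium. It saw no length, no bond order, no energy.

Here is the reaction as drawn: `C[C:3](C)(C)[C:2](=O)[NH:9][CH:1]=O>>C[C:3](C)(C)[CH:1]=O.O=[C:2]=[NH:9]`. I read it myself. In the reactant C3 carries three methyl groups and is bonded to C2. C2 is a carbonyl carbon bonded to N9. N9 is bonded to C1, a formyl carbon with one hydrogen. In the products C3 is bonded to C1, and N9 keeps C2. So C3-C1 forms, C3-C2 breaks and N9-C1 breaks. The reacting atoms are C3, C2, N9 and C1.

Now the forecaster's reasoning. The forecaster reasoned that a saturated carbon has no lone pair and no pi system to carry the new bond. It expected such a shift to be expensive. It argued that two strong sigma bonds would have to loosen before the new bond could pay anything back. It thought that the conjugation of N9 with both carbonyl groups would be given up as well. The forecaster judged that the tertiary carbon would help somewhat, since it should tolerate radical or cationic character. The forecaster thought the formyl carbon would be a reasonable acceptor. From all this it guessed its barrier.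

For the geometry, the forecaster pictured the migrating carbon between C2 and C1, so that C3-C1 would still be long. It expected N9-C1 to be clearly stretched from an amide length but not gone. The forecaster reasoned that the forming and the breaking bond would each stand near the middle of their change, and it guessed a central transition state.

The RGD1 data set gives the saddle point and the energies: electronic energies at B3LYP-D3/TZVP in the gas phase, each side as the set optimised it, each molecule on its own. Ours, on the set's geometries, are the bond orders (Wiberg, IAO basis) and the IAO charges, at B3LYP-D3(BJ)/def2-SVP. The set assigned the saddle point to this reaction with a trained classifier, and it reports no path followed from it at a DFT level.

I take the geometry before the energies. The new bond comes up: the saddle point has C3-C1 measuring 2.07 Å at the transition state. On this distance, the forecast of 2.20 Å for C3-C1 is 0.13 Å longer than the calculated value and counts as a hit.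

Next the bond from nitrogen to the formyl carbon. The optimised structure has N9-C1 measuring 1.58 Å. The forecast of 1.90 Å for N9-C1 is 0.32 Å longer than the calculated value.

The third bond had no guess of its own. I note C3-C2 measuring 2.44 Å, with a C3-C2 bond order of 0.20.

How far has each bond come? In shares of bond order, C3-C1 has made 47% of its change in bond order, and N9-C1 has made 37% of its change in bond order. For the bond to the acyl carbon, C3-C2 has made 78% of its change in bond order. Between the two breaking bonds, at the transition state, N9-C1 is less advanced than C3-C2. Over all three, on average the three forming and breaking bonds stand at 54% of their change in bond order at the transition state. Now the look of the transition state: the blind forecast that the transition state would be central holds: the saddle point is central.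

The energies remain. The two sides differ by a reaction energy that comes to 20.4 kcal/mol. For the back reaction there is a reverse barrier above the separate products that comes to 70.7 kcal/mol. The forward climb is what I wanted: the calculation finds a barrier above the reactant that comes to 91.2 kcal/mol. Against that figure, the blind forecast of 85.0 kcal/mol for the barrier lies 6.2 kcal/mol under the calculated value.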